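How high is the climb in `C[CH2:3][C:6](=[O:7])[CH:5]=[O:4]>>[O+:7]#[C-:6].[O+:4]#[C-:5].C[CH3:3]`, and what does the structure at the top look like?

Let us take it slowly, starting from what the forecaster could see and what it could not. The forecaster could see the drawn structures, the list of bonds that change, the level and the medium. It could see no number from the calculation: no length, no energy, no charge.

You can read the same drawing yourself. On the left, the ethyl group is joined through C3 to C6, the carbonyl carbon that bears O7. C6 is joined to C5, and C5 bears O4 and the hydrogen H5. On the right stand two carbon monoxide molecules, one made of C6 and O7, the other of C5 and O4, and ethane, which holds C3 and now H5. So three bonds break, C3-C6, C6-C5 and C5-H5, and one bond forms, C3-H5.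

From this drawing the forecaster reasoned toward a barrier. It reasoned that the C5-H5 bond would be strong, with nothing beside it to help beyond its own carbonyl oxygen. The forecaster expected H5 to arrive at a C3 that would not yet be short of electrons, since C6 would still be some way from carbon monoxide when the transfer started. The forecaster mistakenly thought that both carbon-carbon bonds would break as ordinary single bonds with nothing to weaken them, when in fact a bond between carbonyl carbons, such as C6-C5, is weaker than an ordinary one. It argued that the gain from the two carbon monoxide molecules and ethane would come only once the bonds were largely gone, and that this gain could do little for the saddle. For the shape, the forecaster expected a central transition state that would look like neither end of the path. It expected C3-C6 to be clearly stretched and the new C3-H5 bond to be still long at that point.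

As for the energies, the level is ωB97M-V/def2-TZVP//B3LYP-D3(BJ)/def2-SVP in the gas phase and the energies are given in electronic energy, unless something else is named; a barrier is counted from the minimum at the reactant end of the path. The climb comes out as an 85.8 kcal/mol barrier in electronic energy above the minimum at the reactant end of the path at ωB97M-V/def2-TZVP//B3LYP-D3(BJ)/def2-SVP in the gas phase. The blind forecast of 85.0 kcal/mol for the barrier in electronic energy above the minimum at the reactant end of the path at ωB97M-V/def2-TZVP//B3LYP-D3(BJ)/def2-SVP in the gas phase lies 0.8 kcal/mol under the calculated value and counts as a hit.

The crossing comes with a single imaginary frequency of 1144i cm-1, and C3-H5 makes up 79% of the stretching of the four forming and breaking bonds in the imaginary mode. C5-H5 makes up 20% of the stretching of the four forming and breaking bonds in the imaginary mode.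

Next the geometry. Take the bond that H5 makes to C3. The calculation pairs C3-H5 measuring 1.10 Å at the product end of the path with C3-H5 measuring 1.61 Å at the transition state. The forecast of 1.55 Å for C3-H5 is 0.06 Å shorter than the calculated value and counts as a hit.

The old bond of H5 to C5 shows C5-H5 measuring 1.12 Å at the reactant end of the path and C5-H5 measuring 1.24 Å at the transition state. Then comes the bond to the ethyl group, where the optimised structures have C3-C6 measuring 1.51 Å at the reactant end of the path and C3-C6 measuring 2.37 Å at the transition state. The forecast of 2.15 Å for C3-C6 is 0.22 Å shorter than the calculated value. Between the two carbonyl carbons the calculation has C6-C5 measuring 1.54 Å at the reactant end of the path and C6-C5 measuring 1.57 Å at the transition state.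

How far has each bond come? Here the charges are IAO charges and the bond orders are of Wiberg's kind, in the IAO basis, at B3LYP-D3(BJ)/def2-SVP. The bond order of C3-C6 at the transition state, 0.28, is smaller than that of C6-C5, 1.00. C3-H5 stands at 26% of its change in bond order at the transition state, and C5-H5 stands at 33% of its change in bond order. C3-C6 stands at 72% of its change in bond order, and C6-C5 stands at -8% of its change in bond order.

The atoms carry charges as well. The carbon that receives H5 has -0.28 e on C3 at the reactant end of the path and -0.33 e on C3 at the transition state. The hydrogen itself has 0.11 e on H5 at the reactant end of the path and 0.14 e on H5 at the transition state.

Now the course of the path. The path runs in one stage, and along the path C3-C6 changes before C6-C5. The four forming and breaking bonds have made 31% of their change in bond order on average at the transition state. The blind forecast that the transition state would be central does not hold: the transition state is early.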